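Which groups sit on and next to the reacting atoms in `CC(=O)[C@@:1]1([O:3][C:8](C)=[O:4])CCCC[CH2:5]1>>C[C:8]([OH:4])=[O:3].CC(=O)[C:1]1=[CH:5]CCCC1`?

As drawn, from left to right, this step is an ester pyrolysis (syn elimination of an acid from a carboxylic or carbonic ester).

The reactant `C[C:8](=[O:4])[O:3][C:1]1(C(C)=O)CCCC[CH2:5]1` is a cyclohexane ring of six carbons with two groups on one ring carbon, C1: an acetyl group, bound through its carbonyl carbon, and an acetate ester, bound through O3. C1 carries no hydrogen. Its two remaining bonds run to ring carbons, and each of these is a methylene carbon. One of them is C5, which bears H5 and a second hydrogen. In the ester, O3 is joined by a single bond to C8, and C8 bears a methyl group and the carbonyl oxygen O4.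

Which bonds change? Two bonds break: H5-C5 in the ring and C1-O3 between the ring and the ester. One new bond forms, H5-O4, joining the carbonyl oxygen of the ester to the hydrogen from C5. Within the ester, C8-O4 drops to a single bond and O3-C8 rises to a double bond. In the ring, C5-C1 rises to a double bond. At the saddle point the reacting atoms C1, O3, C8, O4, H5 and C5 form a ring of six atoms.

Which parts stand outside the change? The acetyl group on C1, the methyl group on C8 and the other four ring carbons keep all their bonds.

What stands on the right? There are two molecules. One is `C[C:8](=[O:3])[OH:4]`, acetic acid, in which O4 now bears the former H5. The other is `CC(=O)[C:1]1=[CH:5]CCCC1`, a cyclohexene whose new double bond carries the acetyl group at C1 and one hydrogen at C5.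

Both barriers count from the reactant at its lowest located minimum, at B3LYP-D3(BJ)/def2-SVP, with geometries and harmonic frequencies of that level, as an ideal gas at 298.15 K and 1 atm; in this class one molecule passes through the saddle point.

Added here are the changes in zero-point energy and thermal enthalpy and the entropy term, which is minus the temperature times the change in entropy.

The barrier goes from 44.1 kcal/mol in electronic energy to 39.3 kcal/mol in free energy: by -4.8 kcal/mol.

The entropy term alone comes to -0.6 kcal/mol: a single molecule keeps its translation and nearly all its rotation on the way to the saddle point.

In the 208 reactions counted for this class the median correction is -4.8 kcal/mol, four in five from -5.8 kcal/mol to -3.8 kcal/mol; here it lies inside that range.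

What to try on a further reaction of the class: take off 4.8 kcal/mol, allow a margin of 1.0 kcal/mol; at least four cases in five stayed inside that.

For this reaction the median correction gives 39.3 kcal/mol, the computed barrier 39.3 kcal/mol: a gap of 0.0 kcal/mol, inside the margin.

How often such an estimate holds was counted on some computed cases of the class; for further cases it may hold less often.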